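What can be read off the drawn structures alone? The reactants are `C=[CH:1][O:3]O` and `C[CH2:8][OH:7]`. C1 is a vinyl carbon, double-bonded to a terminal methylene group and singly bonded to O3. O3 belongs to a hydroperoxide group and carries a further oxygen with its hydrogen. In the alcohol, C8 bears a methyl group, the hydrogen H8 and the oxygen O7, and O7 bears H7. The products are `CC=O`, `OO` and `C=C`.

Which bonds have to change? H8-C1 forms and H7-O3 forms. C8-H8 breaks, O7-H7 breaks and C1-O3 breaks. C8-O7 rises to a double bond. The six reacting atoms C1, O3, H7, O7, C8 and H8 make up one ring at the transition state, so the two hydrogens sit on opposite sides of that ring.

What would one say about the two hydrogens with no number at hand? The forecaster reasoned that H7 would move as a proton between two oxygen atoms of matching electronegativity. It expected this to be the easier motion, so that O3 should be largely protonated at the transition state. The forecaster thought that H8 would move as a hydride, which should build charge at C8 and displace a leaving group at C1. It judged this the more demanding motion and expected the new bond to C1 to be long there, with C8 expected to keep its grip on H8. On the height of the barrier the forecaster argued that the methyl group on C8 and the leaving ability of the peroxide oxygen should help, but that the bond from a vinyl carbon to oxygen should be strong and that a hydride shift onto an unactivated alkene should be costly.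

What has to be known to test this? The distances in the ring come to hand at once. The calculation gives a saddle point with H8-C1 at 1.18 Å and H7-O3 at 1.56 Å and C8-H8 at 1.59 Å and O7-H7 at 1.03 Å and C1-O3 at 1.83 Å at the transition state. On the new bond to carbon: the forecast of 1.45 Å for H8-C1 is 0.27 Å longer than the calculated value. On the new bond to oxygen: the forecast of 1.15 Å for H7-O3 is 0.41 Å shorter than the calculated value.

Distances to carbon and to oxygen are unlike things, so a common measure is needed. For that measure, the charges are IAO charges and the bond orders are of Wiberg's kind, in the IAO basis, at B3LYP-D3(BJ)/def2-SVP on the data set's geometries. On the hydrogen between the two carbons: H8-C1 stands at 72% of its change in bond order at the transition state, and C8-H8 stands at 74% of its change in bond order. The forecast that C8 would keep its grip on H8 does not hold. On the hydrogen between the two oxygens: H7-O3 stands at 24% of its change in bond order, and O7-H7 stands at 25% of its change in bond order. On the two forming bonds: the blind forecast that H7-O3 would be further along than H8-C1 at the transition state does not hold: H8-C1 is further along than H7-O3 at the transition state.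

Where does the fifth bond stand? For the bond between the vinyl carbon and the peroxide oxygen, C1-O3 stands at 53% of its change in bond order at the transition state. How much of the carbonyl group is there? The calculation gives a C8-O7 bond order of 1.27. Does H8 carry negative charge at this geometry? The calculation gives 0.10 e on H8, next to 0.19 e on C8. Over the whole ring, on average the several forming and breaking bonds stand at 50% of their change in bond order, and the saddle point is central.

Only now the energies, and a convention is needed for them: the level is B3LYP-D3/TZVP in the gas phase and the energies are given in electronic energy, unless something else is named; a barrier is counted from the separate reactants, each as the data set optimised it on its own. Bond orders and charges are ours, at B3LYP-D3(BJ)/def2-SVP on the geometries of the RGD1 data set; the energies are that set's own, at B3LYP-D3/TZVP; the set assigned the saddle point to this reaction with a trained classifier, and it reports no path followed from it at a DFT level. How high is the climb? The calculation gives a 64.0 kcal/mol barrier in electronic energy at B3LYP-D3/TZVP in the gas phase (above the separate reactants, each as the data set optimised it on its own). On that height: the blind forecast of 40.0 kcal/mol for the barrier in electronic energy at B3LYP-D3/TZVP in the gas phase (above the separate reactants, each as the data set optimised it on its own) lies 24.0 kcal/mol under the calculated value. How do the two sides compare? The calculation gives a 7.7 kcal/mol reaction energy in electronic energy at B3LYP-D3/TZVP in the gas phase (between the molecules of the two sides, each as the data set optimised it on its own). And the way back? For the reverse reaction the calculation gives a reverse barrier in electronic energy at B3LYP-D3/TZVP in the gas phase (above the separate products, each as the data set optimised it on its own) that comes to 56.3 kcal/mol.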